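`[H]/[N:5]=[C:1](\OC=O)[CH:6]=[O:7]`

The bonds in question are N5-C6, C1-O7, C6-O7 and N5-C1, all four of them in `[H]/[N:5]=[C:1](\OC=O)[CH:6]=[O:7]>>O=CO[C@@:1]12[O:7][C@@H:6]1[NH:5]2`. A class here gathers steps in which the same bonds change; in this step a carbon-nitrogen bond forms, a carbon-oxygen bond forms, a carbon-nitrogen double bond becomes a single bond and a carbon-oxygen double bond becomes a single bond; its fellow members are steps that start from one molecule, from two public data sets, recomputed here. In the steps of one class the same bonds change and the same ones share an atom; the members have at most 8 non-hydrogen atoms. The reactant is a single open-chain molecule. C1 is an imine carbon: it carries the double bond to N5, a formyloxy group attached through its ester oxygen, and C6 as its direct neighbour. N5 bears one hydrogen. C6 is an aldehyde carbon, with one hydrogen and the double bond to O7. The heavy atoms N5, C1, C6 and O7 make up an unbranched chain with a double bond at each end. N5-C6 and C1-O7 are the two new bonds, and each joins an end atom of that chain to the inner carbon of the far double bond. C6-O7 drops to a single bond, and N5-C1 drops to a single bond. At the saddle point the reacting atoms N5, C6, O7 and C1 form a ring of four atoms. The product is a bicycle of two three-membered rings, an aziridine ring closed by N5 and an oxirane ring closed by O7, and the two rings share the atoms C1 and C6. C1 now bears N5, O7, C6 and the ester oxygen; C6 bears N5, O7, C1 and one hydrogen. Counted from the minimum at the reactant end of the path: electronic energies, gas phase, geometries from B3LYP-D3(BJ)/def2-SVP throughout. From B3LYP-D3(BJ)/def2-SVP to ωB97M-V/def2-TZVP this step's barrier goes from 81.2 kcal/mol to 78.3 kcal/mol: by -2.9 kcal/mol. Of its class 36 steps are computed alike: for them that move has a median of -4.5 kcal/mol, and eight of ten lie between -8.3 kcal/mol and -3.0 kcal/mol: this step lies over the upper end of that span. For a next step of this class computed alike, add the class's median to its barrier at B3LYP-D3(BJ)/def2-SVP and allow 3.8 kcal/mol either way for the barrier at ωB97M-V/def2-TZVP: of the steps counted, eight of ten or more bear that out. If nothing is added, this step's barrier at B3LYP-D3(BJ)/def2-SVP is 2.9 kcal/mol off the one at ωB97M-V/def2-TZVP; once the median is added the distance is 1.6 kcal/mol (the sum: 76.7 kcal/mol): within the allowance; the allowance is the longer of the span's two sides from the median, so a step beyond the end nearer the median can still lie within the allowance. This step is one of the 36 steps counted.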